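`C1CC1[N+:7](=[CH2:4])[O-:3].c1coc([C:6]#[N:8])n1>>c1coc([C:6]2=[N:8][CH2:4][N:7](C3CC3)[O:3]2)n1`

`CC[N+:7](=[CH2:4])[O-:3].c1coc([C:6]#[N:8])n1>>CC[N:7]1[CH2:4][N:8]=[C:6](c2ncco2)[O:3]1`

As drawn, from left to right, either reaction is a 1,3-dipolar cycloaddition of a nitrone to a cyano group.

Common to the cyclopropyl member and the ethyl member is the partner that carries the cyano group, an oxazole ring of five atoms with one oxygen and one nitrogen. C6 of the cyano group is bonded to the ring carbon between those two ring heteroatoms and is triply bonded to N8. Also common is the nitrone unit: the methylene carbon C4 is doubly bonded to N7, which bears a formal positive charge, and N7 is singly bonded to O3, which bears a formal negative charge. In both reactions two bonds form, C4-N8 and O3-C6, and no bond breaks as drawn. C4-N7 drops to a single bond, and N8-C6 goes from triple to double. The one group that differs stands on N7: in the cyclopropyl member it is a three-membered carbon ring bonded through one of its carbons, and in the ethyl member it is an ethyl group bonded through its methylene carbon. N7 gains no new bond; it is directly bonded to C4 and O3, which each gain one. Each product is uncharged and holds a new five-membered ring of O3, C6, N8, C4 and N7, with the oxazole ring on C6.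

A barrier means, for both members, the height above the separated molecules; the barriers are given in electronic energy, in the gas phase; which barrier is the lower is said only for gaps over 1.0 kcal/mol; no structure is optimised anew for either level: the geometries are those of B3LYP-D3(BJ)/def2-SVP.

At B3LYP-D3(BJ)/def2-SVP the calculation gives 9.5 kcal/mol for the cyclopropyl member and 7.6 kcal/mol for the ethyl member: the ethyl member has the lower barrier, by 1.9 kcal/mol.

At ωB97M-V/def2-TZVP, the cyclopropyl member has a barrier of 11.9 kcal/mol and the ethyl member one of 10.7 kcal/mol; between the two lies a gap of 1.2 kcal/mol, the ethyl member being the lower.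

Between B3LYP-D3(BJ)/def2-SVP and ωB97M-V/def2-TZVP the two barriers move by +2.4 kcal/mol (the cyclopropyl member) and +3.1 kcal/mol (the ethyl member); the gap, the ethyl member's barrier less the cyclopropyl member's, goes from -1.9 kcal/mol to -1.2 kcal/mol: a move of 0.7 kcal/mol.

Across 36 counted pairs of 31 reactions in this class, the median size of a barrier's move is 3.1 kcal/mol, that of a gap's move 0.6 kcal/mol; 0.8 kcal/mol or less is the move of eight gaps in ten; where the gap is called at B3LYP-D3(BJ)/def2-SVP, in 26 pairs, the order holds at ωB97M-V/def2-TZVP in 22, turns in none and is too close to call in 4; this pair is among those counted.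

Should a further pair of this class come up, carry the gap over from B3LYP-D3(BJ)/def2-SVP to ωB97M-V/def2-TZVP unchanged and allow 0.8 kcal/mol, which covers eight cases of ten; against a gap's 0.6 kcal/mol, a barrier's own median move is 3.1 kcal/mol: twice as much or more; none of these numbers says how accurate either level is.

Here the gap moves by 0.7 kcal/mol, which is within the allowance of 0.8 kcal/mol; the order of the two holds, with the ethyl member the lower at B3LYP-D3(BJ)/def2-SVP as at ωB97M-V/def2-TZVP.

How often such an estimate holds was counted on some computed cases of the class; for further cases it may hold less often.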